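`C[N:1]1[CH:8]=[C:5](C=O)[C:9](=[O:10])[C:7]1=[O:3]`

You have the structure in front of you, so read it before anything else. The ring as drawn has five atoms: N1, C8, C5, C9 and C7. N1 carries a methyl group, C8 carries one hydrogen and is double-bonded to C5, and C5 carries a formyl group. C9 and C7 are neighbouring ring carbonyl carbons, with O10 on C9 and O3 on C7, and C7 stands between N1 and C9. Here is the step: `C[N:1]1[CH:8]=[C:5](C=O)[C:9](=[O:10])[C:7]1=[O:3]>>C/[N:1]=[CH:8]/[C:5](C=O)=[C:9]=[O:10].[C-:7]#[O+:3]`. The step drawn here, read from left to right, is a loss of carbon monoxide from a pyrrole-2,3-dione to an imidoylketene.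

What has to change? N1-C7 breaks and C7-C9 breaks, and C7 leaves with O3 as carbon monoxide, with C7-O3 rising to a triple bond. In the remaining chain, N1-C8 rises to a double bond, C5-C8 drops to a single bond and C9-C5 rises to a double bond.

So what is open? How high is the barrier, what reaction energy comes with it, and how far do these numbers differ from level to level? The saddle point and the minima on both sides were optimised at B3LYP-D3(BJ)/def2-SVP, and every other level you meet today is a single point on those geometries. Here the level is B3LYP-D3(BJ)/def2-SVP in the gas phase, energies are told in electronic energy and a barrier is measured from the reactant at its lowest located minimum, save where something else is named. For the geometry's own level, the calculation finds a barrier that comes to 38.7 kcal/mol in electronic energy above the reactant at its lowest located minimum at B3LYP-D3(BJ)/def2-SVP in the gas phase, with a 36.5 kcal/mol reaction energy in electronic energy between the separate, relaxed molecules of the two sides at B3LYP-D3(BJ)/def2-SVP in the gas phase.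

Now take the other levels one at a time. What does B3LYP/6-31G(d) give? You get a barrier that comes to 36.2 kcal/mol in electronic energy above the reactant at its lowest located minimum at B3LYP/6-31G(d)//B3LYP-D3(BJ)/def2-SVP in the gas phase, with a 30.5 kcal/mol reaction energy in electronic energy between the separate, relaxed molecules of the two sides at B3LYP/6-31G(d)//B3LYP-D3(BJ)/def2-SVP in the gas phase. In electronic energy in the gas phase, the change from B3LYP-D3(BJ)/def2-SVP to B3LYP/6-31G(d)//B3LYP-D3(BJ)/def2-SVP lowers the barrier, counted from the reactant at its lowest located minimum, by 2.5 kcal/mol.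

Keep that basis set and turn to B3LYP-D3(BJ)/6-31G(d). Here you read a barrier that comes to 36.2 kcal/mol in electronic energy above the reactant at its lowest located minimum at B3LYP-D3(BJ)/6-31G(d)//B3LYP-D3(BJ)/def2-SVP in the gas phase, with a 34.5 kcal/mol reaction energy in electronic energy between the separate, relaxed molecules of the two sides at B3LYP-D3(BJ)/6-31G(d)//B3LYP-D3(BJ)/def2-SVP in the gas phase. In electronic energy in the gas phase, the change from B3LYP-D3(BJ)/def2-SVP to B3LYP-D3(BJ)/6-31G(d)//B3LYP-D3(BJ)/def2-SVP lowers the barrier, counted from the reactant at its lowest located minimum, by 2.5 kcal/mol.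

Next comes M06-2X/6-31G(d). This one has a barrier that comes to 38.5 kcal/mol in electronic energy above the reactant at its lowest located minimum at M06-2X/6-31G(d)//B3LYP-D3(BJ)/def2-SVP in the gas phase, with a 31.6 kcal/mol reaction energy in electronic energy between the separate, relaxed molecules of the two sides at M06-2X/6-31G(d)//B3LYP-D3(BJ)/def2-SVP in the gas phase. In electronic energy in the gas phase, the change from B3LYP-D3(BJ)/def2-SVP to M06-2X/6-31G(d)//B3LYP-D3(BJ)/def2-SVP moves the barrier, counted from the reactant at its lowest located minimum, by 0.2 kcal/mol: the two values count as about the same.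

And M06-2X/6-311+G(d,p)? The step has a barrier that comes to 36.6 kcal/mol in electronic energy above the reactant at its lowest located minimum at M06-2X/6-311+G(d,p)//B3LYP-D3(BJ)/def2-SVP in the gas phase, with a 26.3 kcal/mol reaction energy in electronic energy between the separate, relaxed molecules of the two sides at M06-2X/6-311+G(d,p)//B3LYP-D3(BJ)/def2-SVP in the gas phase. In electronic energy in the gas phase, the change from B3LYP-D3(BJ)/def2-SVP to M06-2X/6-311+G(d,p)//B3LYP-D3(BJ)/def2-SVP lowers the barrier, counted from the reactant at its lowest located minimum, by 2.1 kcal/mol.

That leaves M06-2X/def2-TZVP. Your last pair of numbers is a barrier that comes to 36.6 kcal/mol in electronic energy above the reactant at its lowest located minimum at M06-2X/def2-TZVP//B3LYP-D3(BJ)/def2-SVP in the gas phase, with a 25.8 kcal/mol reaction energy in electronic energy between the separate, relaxed molecules of the two sides at M06-2X/def2-TZVP//B3LYP-D3(BJ)/def2-SVP in the gas phase. In electronic energy in the gas phase, the change from B3LYP-D3(BJ)/def2-SVP to M06-2X/def2-TZVP//B3LYP-D3(BJ)/def2-SVP lowers the barrier, counted from the reactant at its lowest located minimum, by 2.1 kcal/mol.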